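As a bench chemist I like to start where the forecaster started: with the two drawn structures and the list of changing bonds in hand, and with no number from the calculation. The step as drawn is `[O:9]=[CH:11]c1cc(Br)c(c(Br)c1OCc1ccccc1)OC.[C:3]1(=[CH:7]CCCC1)[N:8]1[C@H]([C:4](=O)[OH:5])CCC1>>O(c1c(Br)c(OC)c(Br)cc1[C@@H:11]([OH:9])[C@@H:7]1/[C:3](CCCC1)=[N+:8]1\[C@@H](CCC1)[C:4]([O-:5])=O)Cc1ccccc1`. In kind, the step is an addition of a proline enamine to an aldehyde.

Reading the drawing is simple enough. The substrate is a benzene ring with two bromines, a methoxy group, a benzyloxy group and an aldehyde, whose carbon is C11 and whose oxygen is O9. The cyclohexanone proline enamine has N8 in its five-membered ring, joined to C3 of the six-membered ring, and C3 is double-bonded to C7. Its carboxylic acid has C4 as the carbon, with H5 on O5. Two bonds form, C11-C7 and O9-H5, and one breaks, H5-O5. In the product C3-C7 has dropped to a single bond, N8-C3 has risen to a double bond, and C11-O9 has dropped to a single bond.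

The forecaster reasoned that C7 would attack C11 and that H5 would move from O5 to O9 in the one step. It thought the enamine would be strongly nucleophilic and that the acid would activate the carbonyl. The forecaster argued that a zwitterion in the gas phase would have only internal ion pairing to stabilise it. Charge separation should therefore cost energy. The forecaster judged these points together and guessed one figure for the free energy barrier. For the proton, it reasoned that an alkoxide-like oxygen forming at O9 would be far more basic than the carboxylate oxygen O5. It expected H5 to be drawn strongly towards O9 as the new carbon-carbon bond tightened. The forecaster pictured H5 as nearly shared at the transition state and slightly closer to O9 than to O5. It guessed one length for each of the two bonds to H5.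

Geometries and energies come from OrbMol v2, a neural network potential. The scale is gas-phase free energy (low modes after Grimme, 298 K, 1 atm), from the complex of both partners. For the overall balance of the step, the computation shows a -3.3 kcal/mol reaction energy from start to end of the path. The step itself costs an 11.7 kcal/mol barrier. The blind guess of 14.0 kcal/mol for the barrier lies 2.3 kcal/mol over the calculated value. Just one starting arrangement and conformer of the partners was followed.

Now the bonds. The bond orders are of Wiberg's kind, computed with GFN2-xTB. The product has a C11-C7 distance of 1.56 Å at the path's end. The saddle point shows C11-C7 of length 2.04 Å at the transition state and a bond order of 0.38 for C11-C7. The enamine part of the same structure carries a bond order of 1.37 for C3-C7 and a bond order of 1.34 for N8-C3. The aldehyde and the carboxyl group carry a bond order of 1.50 for C11-O9 and a bond order of 1.22 for O5-C4.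

The proton comes next, beginning with its new partner. The product has O9-H5 at 1.00 Å at the end of the path. The optimised saddle point has a bond order of 0.11 for O9-H5 in the transition structure and O9-H5 at 1.56 Å at the transition state. The forecast of 1.17 Å for O9-H5 is 0.39 Å shorter than the calculated value.

That leaves the bond to the acid oxygen. The reactant side has an H5-O5 length of 0.98 Å at the path's reactant end. The saddle point shows a bond order of 0.73 for H5-O5 at the saddle point and H5-O5 at 1.01 Å at the transition state. The guess of 1.25 Å for H5-O5 is 0.24 Å longer than the calculated value. The potential was fitted to ωB97M-V/def2-TZVPD. To match DFT on like steps, the energy of the saddle point was lowered by three tenths of a kcal/mol.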